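Two bonds to make in `C[N:2]=[N+:8]=[N-:4].c1cncc(C[C:6]#[CH:1])c1>>C[n:2]1[n:8][n:4][c:6](Cc2cccnc2)[cH:1]1`: N2-C1 closes between the azide nitrogen that carries the methyl group and the end carbon of the alkyne, and N4-C6 closes between the azide's outer nitrogen and the inner alkyne carbon. No bond breaks. Taking the partners in turn, the left-hand molecule is methyl azide, a chain of three nitrogens in the order N2, N8, N4. The methyl group sits on N2, the positive formal charge on the central N8 and the negative formal charge on N4. The other partner is a terminal alkyne: C1 carries a hydrogen, and C6 carries a methylene group. That methylene links C6 to a pyridine ring, at a ring carbon separated from the ring nitrogen by one carbon. What is new in the product is a ring of five atoms, made of N2, N8, N4, C6 and C1, with neither formal charge left. N2-N8 and N8-N4 give up their drawn double bonds and C1-C6 its triple bond, as bonds of that new ring. N2 now bears the methyl group and C1, C1 its hydrogen and N2, and C6 the methylene and N4.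

We have computed 37 reactions of this reaction's class ourselves and counted them into a card (the numbers of one class's reactions, counted together); as drawn, each of them is a 1,3-dipolar cycloaddition of an azide to an alkyne; they all pair an azide with a terminal alkyne; where a reaction has more than one path, the card counts the one that bonds the substituted carbon of the alkyne to the terminal nitrogen of the azide. What changes across the card's reactions: the group on the azide's nitrogen and the group on the methylene carbon beside a terminal triple bond; apart from that they are drawn alike. Energies are electronic energies at ωB97M-V/def2-TZVP//B3LYP-D3(BJ)/def2-SVP in the gas phase; a barrier counts from the separated molecules. Half of the card's barriers lie under 19.4 kcal/mol, half over it; the middle eight tenths reach from 17.6 kcal/mol to 20.5 kcal/mol. With each member left out in turn, the median of the others misses its barrier by 0.8 kcal/mol on the mean and comes within two kcal/mol for 89% of them. For this reaction, left out of the count, the card says 19.4 kcal/mol. For this reaction the calculation gives a barrier of 19.8 kcal/mol. Held against the range that eight in ten of the card's barriers fill, this barrier lies inside it. The estimate stands 0.4 kcal/mol too low, which is smaller than the 0.8 kcal/mol that the card errs by on the mean. At the saddle point, for N2-C1 eight of ten of the card's reactions have 2.15 Å to 2.21 Å, the card estimates 2.18 Å, and the calculation gives 2.18 Å; for N4-C6 eight of ten of the card's reactions have 2.17 Å to 2.24 Å, the card estimates 2.20 Å, and the calculation gives 2.20 Å. To within 0.03 Å the two forming bonds are equally long in the card's estimate and in the calculation alike.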